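`CC(C)(C)/[CH:4]=[CH:3]/[CH2:6][SiH2:9]C>>CC(C)(C)[C@@H:4]([SiH2:9]C)[CH:3]=[CH2:6]`

`C[SiH2:9][CH2:6]/[CH:3]=[CH:4]/c1ccc(F)cc1>>C[SiH2:9][C@H:4](c1ccc(F)cc1)[CH:3]=[CH2:6]`

As drawn, from left to right, either reaction is a 1,3-silyl shift of an allylsilane.

The tert-butyl member and the 4-fluorophenyl member share one reacting skeleton. Each reactant holds a silicon atom, Si9, that carries one methyl group and two hydrogens and is bonded to the methylene carbon C6; C6 is bonded to C3, and C3 is joined to C4 by a trans double bond. The same bonds change in both reactions: Si9-C4 forms and Si9-C6 breaks, while C3-C4 drops to a single bond and C6-C3 rises to a double bond. The one group that differs sits directly on C4, the atom that gains the bond to silicon. In the tert-butyl member it is a tert-butyl group, attached through its quaternary carbon. In the 4-fluorophenyl member it is a benzene ring attached through one ring carbon, with fluorine on the ring carbon para to that position. Each product is a terminal alkene: C6 is a methylene end doubly bonded to C3, and C4 is a stereocentre carrying one hydrogen, the methylsilyl group, C3 and the group that differs.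

One set of geometries, from B3LYP-D3(BJ)/def2-SVP, serves both levels; every barrier below is an electronic energy in the gas phase; which barrier is the lower is said only for gaps over 1.0 kcal/mol; a barrier means, for both members, the height above the reactant at its lowest located minimum.

At B3LYP-D3(BJ)/def2-SVP the barrier is 51.5 kcal/mol for the tert-butyl member and 47.9 kcal/mol for the 4-fluorophenyl member, a gap of 3.6 kcal/mol with the 4-fluorophenyl member as the lower.

At ωB97M-V/def2-TZVP the calculation gives 49.0 kcal/mol for the tert-butyl member and 47.1 kcal/mol for the 4-fluorophenyl member: the 4-fluorophenyl member has the lower one, by 1.9 kcal/mol.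

The tert-butyl member's barrier moves by -2.5 kcal/mol from B3LYP-D3(BJ)/def2-SVP to ωB97M-V/def2-TZVP, the 4-fluorophenyl member's by -0.8 kcal/mol; the gap between the two, counted as the 4-fluorophenyl member's barrier less the tert-butyl member's, changes from -3.6 kcal/mol to -1.9 kcal/mol, by 1.7 kcal/mol.

Among 245 counted pairs that 186 reactions of the class form, a barrier's move has a median size of 0.8 kcal/mol, a gap's move one of 0.5 kcal/mol, and eight of ten gaps move by no more than 1.5 kcal/mol; where the gap is called at B3LYP-D3(BJ)/def2-SVP, in 158 pairs, the order holds at ωB97M-V/def2-TZVP in 135, turns in none and is too close to call in 23; this pair is among those counted.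

With a further pair of the class in view, the gap at ωB97M-V/def2-TZVP is usually found within 1.5 kcal/mol of the gap at B3LYP-D3(BJ)/def2-SVP; a barrier by itself moves by 0.8 kcal/mol in the median, more than a gap (0.5 kcal/mol) but less than twice as far; how true either level is lies outside these numbers.

With 1.7 kcal/mol, the move of this pair's gap lies beyond the 1.5 kcal/mol that eight of ten keep; the pair's order holds: the 4-fluorophenyl member has the lower barrier at B3LYP-D3(BJ)/def2-SVP and at ωB97M-V/def2-TZVP.

How often such an estimate holds was counted on some computed cases of the class; for further cases it may hold less often.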